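Look at the reaction as drawn, and start with what sits at the reacting atoms: `O=[c:2]1[o:8][n:7][c:5](-[c:6]2ccccc2C(F)(F)F)[o:1]1>>O=[C:2]=[O:8].FC(F)(F)c1cccc[c:6]1[N:7]=[C:5]=[O:1]`.

The step drawn here, read from left to right, is a loss of carbon dioxide from a dioxazolone to an isocyanate (the Lossen type).

What do you see on the left? One neutral molecule, built on a five-membered ring of C2, O8, N7, C5 and O1. C2 carries a carbonyl oxygen outside the ring and has O8 and O1 as its ring neighbours. C5 carries a benzene ring, attached through C6, and the ring carbon next to C6 bears the trifluoromethyl group. N7 has no substituent: its two neighbours are O8 and C5. So each of the two ring oxygens links C2 to one side of the ring, O8 to N7 and O1 to C5.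

Which bonds have to change? Read the labels on both sides. Three bonds break and one forms. N7-O8 breaks, the link between the two neighbouring ring heteroatoms. C2-O1 breaks as well, and those two breaks cut the ring into two pieces. And what happens at C6? C6-C5 breaks and C6-N7 forms, so the benzene ring is attached to nitrogen on the right, where it was attached to carbon on the left. The trifluoromethyl group stays on its own carbon, next to C6. The link between N7 and C5 remains. Two further bonds change in order: C5-O1 rises to a double bond, and O8-C2 rises to a double bond.

What stands on the right? Two molecules, `O=C=O` and `[O:1]=[C:5]=[N:7][c:6]1ccccc1C(F)(F)F`. New in the second is a nitrogen on the benzene ring, and C5 now bears N7 and O1 and nothing else.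

In this class one molecule passes through the saddle point; level, geometries and harmonic frequencies: B3LYP-D3(BJ)/def2-SVP; an ideal gas, 298.15 K, 1 atm; barriers count from the reactant at its lowest located minimum. A Gibbs free energy of activation adds to the electronic barrier the changes in zero-point energy, thermal enthalpy and, times minus the temperature, entropy. A correction of -4.6 kcal/mol leads from 39.5 kcal/mol in electronic energy to 34.9 kcal/mol in free energy. By itself the entropy term is -2.1 kcal/mol: on one molecule's way to the saddle point, translation and nearly all rotation stay as they were. 233 reactions counted for the class: a median correction of -4.2 kcal/mol, four in five between -4.8 kcal/mol and -3.7 kcal/mol; here it lies inside that range. For a further reaction of the class: its electronic barrier less 4.2 kcal/mol, margin 0.6 kcal/mol: enough in at least four of five counted reactions. What the median correction gives here, 35.3 kcal/mol, misses the computed 34.9 kcal/mol by 0.4 kcal/mol: inside the margin.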